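In the drawn reaction, `C=CC[N+:9](=[CH2:2])[O-:5].COC[C:1]#[CH:6]>>C=CC[N:9]1[CH2:2][CH:6]=[C:1](COC)[O:5]1`, an allyl group sits on N9 of the nitrone, directly beside both of its reacting ends, and a methoxymethyl group sits on C1 of the alkyne. As drawn, from left to right, this step is a 1,3-dipolar cycloaddition of a nitrone to an alkyne. The nitrone `C=CC[N+:9](=[CH2:2])[O-:5]` offers a chain of three atoms: N9, with a formal positive charge, carries a double bond to C2 and a single bond to O5, which bears a formal negative charge. C2 is a methylene end with two hydrogens and no other substituent. The allyl group is joined to N9 through its methylene carbon, and its terminal double bond stands outside the changing bonds and is drawn the same on both sides. The alkyne `COC[C:1]#[CH:6]` has its triple bond between C1 and C6. C6 is the terminal carbon and bears one hydrogen; C1 bears the methoxymethyl group through that group's methylene carbon, which also carries the ether oxygen. Two bonds form. C2-C6 forms between the methylene end of the nitrone and the terminal alkyne carbon, and O5-C1 forms between the nitrone oxygen and the substituted alkyne carbon. C2-N9 drops to a single bond, and C6-C1 drops to a double bond. The product `C=CC[N:9]1[CH2:2][CH:6]=[C:1](COC)[O:5]1` is neutral and holds a new five-membered ring, to which the nitrone brings C2, N9 and O5 and the alkyne brings C6 and C1. In this ring C1 bears both O5 and the methoxymethyl group, and C6 keeps its hydrogen on the new ring double bond. On geometries from B3LYP-D3(BJ)/def2-SVP throughout: electronic energies in the gas phase, with barriers from the separated molecules. At M06-2X/def2-TZVP this step's barrier is 11.7 kcal/mol, at ωB97M-V/def2-TZVP 10.8 kcal/mol: a move by -0.9 kcal/mol. The 194 steps of its class computed alike show -1.2 kcal/mol in the median for that change, eight of ten between -1.9 kcal/mol and -0.8 kcal/mol: this step lies inside that span. What to allow for on a next step of this class computed alike: 0.7 kcal/mol around the barrier at M06-2X/def2-TZVP with the class's median added, as in eight of ten or more of these steps. For this step the sum is 10.5 kcal/mol and the barrier at ωB97M-V/def2-TZVP 10.8 kcal/mol: 0.3 kcal/mol apart, within the allowance; with nothing added the two barriers lie 0.9 kcal/mol apart; this step is one of the 194 steps counted.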